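Question: starting from the drawn structures, trace how the carbene and the aryl alkyne of this reaction turn into a cyclopropene, and state where the transition state lies and how high the barrier is.

Answer: the reaction as drawn is `F[C:6]F.FC(F)(F)[C:8]#[C:9]c1ccc(Br)cc1>>FC(F)(F)[C:8]1=[C:9](c2ccc(Br)cc2)[C:6]1(F)F`. On the left, C6 is the carbene carbon; it bears two fluorine atoms and nothing else. The alkyne holds C8 and C9, joined by a triple bond. C8 carries the trifluoromethyl group and C9 carries the aryl ring, so the two alkyne carbons bear different groups. The bromine sits on that ring, para to C9. On the right, C6 is bonded to both C8 and C9, and these three carbons make a three-membered ring. C6 keeps both fluorine atoms, C8 keeps the trifluoromethyl group and C9 keeps the aryl ring. Each of C8 and C9 is now bonded to C6, to the other ring carbon and to its own substituent. Two bonds form, C6-C8 and C6-C9, and nothing is drawn as breaking. C8-C9 is drawn triple on the left and double on the right.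

The step drawn here, read from left to right, is an addition of a singlet carbene to an alkyne (a cyclopropene forms).

For the energies that come next, energies are given in electronic energy at B3LYP-D3(BJ)/def2-SVP in the gas phase, unless something else is named, and a barrier is counted from the complex of the two partners. For the bonds, by bond order is meant the Wiberg bond order in the IAO basis. The path is followed here from the reactant end, and the atoms to watch are C6, C8 and C9.

Where does the transition state lie? The transition state lies at 26% of the stretch of the path in which the bonds change. Take C6 and its two partners, C8 and C9: at 26% of the stretch of the path in which the bonds change the electronic energy at B3LYP-D3(BJ)/def2-SVP in the gas phase is 3.9 kcal/mol above the complex of the two partners, with C6-C8 at 2.15 Å (bond order 0.27), C6-C9 at 2.69 Å (0.18).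

How high is this transition state? The climb comes out as a barrier of 3.9 kcal/mol in electronic energy above the complex of the two partners at B3LYP-D3(BJ)/def2-SVP in the gas phase, and beside it stands a barrier of 7.7 kcal/mol in electronic energy above the complex of the two partners at ωB97M-V/def2-TZVP//B3LYP-D3(BJ)/def2-SVP in the gas phase.

How far have the forming bonds C6-C8 and C6-C9 come at the transition state, counted by bond order? The two forming bonds have made 22% of their change in bond order at the transition state, on average: by that measure (under 40% early, over 60% late) it is early; where it lies on the way, in per cent of the stretch, is another measure. As for the shape of the whole, the path runs in two stages through a single transition state, with no minimum between them.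

Now back to the ring atoms C6, C8 and C9: at 97% of the stretch of the path in which the bonds change the electronic energy at B3LYP-D3(BJ)/def2-SVP in the gas phase is 32.7 kcal/mol below the complex of the two partners, with C6-C8 at 1.41 Å (bond order 1.03), C6-C9 at 1.63 Å (0.83). At 97% of that stretch the path is not yet at its end: the energy there lies 21.7 kcal/mol above the minimum at the product end of the path. The step has a -54.4 kcal/mol reaction energy in electronic energy between the minima at the two ends of the path at B3LYP-D3(BJ)/def2-SVP in the gas phase.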